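The forecaster saw the two drawn molecules, the bonds that change and the method to be used. It saw no number of the calculation. The step as drawn is `[CH:5]#[CH:7].c1ccc2c(c1)O[BH:6]O2>>c1ccc2c(c1)O[B:6]([CH:5]=[CH2:7])O2`. As drawn, from left to right, this step is a hydroboration of an alkyne by a free monomeric borane, boron and hydrogen adding to one side over four centres. Partner A is `[CH:5]#[CH:7]`, which bears C5 and C7, and partner B is `[BH:6]1Oc2ccccc2O1`, which bears H6 and B6.

Start with what the drawing gives. C5 and C7 each carry one hydrogen and are joined by a triple bond. B6 carries H6 and two oxygens. Those two oxygens stand on neighbouring carbons of a benzene ring, and this closes a five-membered ring. Three bonds are at stake: C5-B6 forms, C7-H6 forms and B6-H6 breaks. In the product, B6 is bonded to C5, the former H6 stands on C7, and a double bond joins C5 and C7.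

The forecaster began with the two oxygens on boron. It argued that they would feed lone-pair density into the empty orbital on boron and that boron would be a weaker Lewis acid for it. The forecaster reasoned that attack of boron on the triple bond would drive the step, so a weaker acid should mean a raised barrier. The forecaster guessed a figure for the barrier on that reasoning. It reasoned that the large release of energy would pull the transition state early. It reasoned that the deactivated boron would push the geometry the other way. The forecaster concluded that these two pulls would balance in a central transition state. The forecaster expected B6-H6 to be stretched from its normal length. It expected C5-B6 to be clearly longer than in the product and still inside bonding range. The forecaster guessed a figure for each of these two lengths.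

Now the energy of the step. Unless something else is named, an energy here is an electronic energy at ωB97M-V/def2-TZVP on geometries from B3LYP-D3(BJ)/def2-SVP in the gas phase, and a barrier is counted from the separated molecules. How does the climb divide between the two partners? The 7.6 kcal/mol of electronic energy to distort partner A, the 24.1 kcal/mol of electronic energy to distort partner B and the electronic interaction energy of -1.6 kcal/mol between them add up to the barrier of 30.1 kcal/mol in electronic energy above the separated molecules at B3LYP-D3(BJ)/def2-SVP in the gas phase. The electronic distortion energy of partner B at B3LYP-D3(BJ)/def2-SVP in the gas phase, 24.1 kcal/mol, is larger than that of partner A, 7.6 kcal/mol. Back on the home footing, the climb comes to a barrier of 33.1 kcal/mol in electronic energy above the separated molecules at ωB97M-V/def2-TZVP//B3LYP-D3(BJ)/def2-SVP in the gas phase. The blind forecast of 25.0 kcal/mol for the barrier in electronic energy above the separated molecules at ωB97M-V/def2-TZVP//B3LYP-D3(BJ)/def2-SVP in the gas phase was 8.1 kcal/mol too low. Across the whole step, the calculation reports a reaction energy of -51.1 kcal/mol in electronic energy between the separate, relaxed molecules of the two sides at ωB97M-V/def2-TZVP//B3LYP-D3(BJ)/def2-SVP in the gas phase.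

Next comes the geometry, starting with the new bond to boron. The product side of the path has C5-B6 at 1.54 Å at the product end of the path. The optimised saddle point has C5-B6 at 1.75 Å at the transition state. The forecast of 1.75 Å for C5-B6 was exactly right, which counts as a hit. Then comes the bond that breaks, which starts out with B6-H6 at 1.19 Å at the reactant end of the path. At the saddle point the structure shows B6-H6 at 1.27 Å at the transition state. The forecast of 1.35 Å for B6-H6 was 0.08 Å too long, which counts as a hit. The remaining new bond stands at C7-H6 at 1.68 Å, and its end point is C7-H6 at 1.10 Å at the product end of the path.

What about electrons moving between the two molecules, and how far has each bond come? By bond order is meant the Wiberg bond order in the IAO basis, by charge the IAO charge, at B3LYP-D3(BJ)/def2-SVP. On charge, partner A has given up 0.23 e of charge at the transition state, and partner B has taken up 0.23 e of charge at the transition state. On the bonds, the bond order of C5-B6 at the transition state, 0.56, is larger than that of C7-H6, 0.18. Along the path the bonds change in one stage. Turning the orders into progress, C5-B6 has made 54% of its change in bond order at the transition state. For the bond that breaks, B6-H6 has made 31% of its change in bond order. For the bond to the migrating hydrogen, C7-H6 has made 19% of its change in bond order. On average the three forming and breaking bonds stand at 35% of their change in bond order. The blind forecast that the transition state would be central does not hold: this is an early transition state.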